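`CC(C)OC[C:3][O:1]C.C[SiH3:5]`

C3-Si5, C3-H5 and Si5-H5 are the three bonds at stake in `CC(C)OC[C:3][O:1]C.C[SiH3:5]>>CC(C)OC[C@H:3]([O:1]C)[SiH2:5]C`. The step drawn here, read from left to right, is an insertion of a singlet carbene into the Si-H bond of a hydrosilane. The left side holds two molecules. The first, `C[O:1][C:3]COC(C)C`, is the carbene: C3 has two neighbours and carries no hydrogen. One neighbour is O1, the oxygen of a methoxy group; the other is a methylene carbon joined to an ether oxygen, and that oxygen bears an isopropyl group. The second molecule, `C[SiH3:5]`, is methylsilane: Si5 carries a methyl group and three hydrogens, and H5 is the one of the three that reacts. The right side holds one molecule, `C[O:1][C@@H:3](COC(C)C)[SiH2:5]C`. Two new bonds stand there, C3-Si5 and C3-H5, and Si5-H5 is gone: H5 passes from Si5 to C3. C3 now has four different neighbours, namely O1, Si5, the former H5 and the methylene carbon, and it is drawn as a stereocentre with one defined configuration. Si5 has four neighbours on the right: C3, its methyl carbon and two hydrogens. A reaction energy is the difference between the separate, relaxed molecules of the two sides; the two levels differ in how the energy is computed, not in the structures: the geometries are those of B3LYP-D3(BJ)/def2-SVP; electronic energies in the gas phase are used throughout. The reaction energy of this step is -68.7 kcal/mol at B3LYP/def2-SVP, -75.9 kcal/mol at B3LYP-D3(BJ)/def2-SVP: a shift of -7.2 kcal/mol. Within the class, over 39 counted steps, the same change of level shifts the reaction energy by -6.7 kcal/mol in the median, by -8.3 kcal/mol to -5.0 kcal/mol in eight of ten; this step, one of those counted, lies inside that span. For a further step in this class, the estimate of the reaction energy at B3LYP-D3(BJ)/def2-SVP is the value at B3LYP/def2-SVP less 6.7 kcal/mol, usually to within 1.7 kcal/mol, as far as that span reaches from the median; the margin is on the shift between the two levels alone, not on how accurate either level is. This step by the rule: -68.7 kcal/mol less 6.7 kcal/mol comes to -75.4 kcal/mol; the calculation at B3LYP-D3(BJ)/def2-SVP has -75.9 kcal/mol, a gap of 0.5 kcal/mol, inside the margin.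

How often such an estimate holds was counted on some computed cases of the class; for further cases it may hold less often.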